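Seeing `C(CC(=O)N[C@H](C(=O)N)CO)C[C:4]#[CH:1].[N+:7](=[N-:8])=[N:6]Cc1ccc(cc1)F>>C([C@H](NC(=O)CCC[c:4]1[n:6]([n:7][n:8][cH:1]1)Cc1ccc(cc1)F)C(N)=O)O`, the forecaster thought that neither partner was strongly activated. As drawn, the step is a cycloaddition of an azide to a terminal alkyne that gives the 1,5-triazole. In the drawing, C1 is the terminal alkyne carbon and C4 carries the chain with the amide. N6 carries the fluorobenzyl group and N8 is the terminal azide nitrogen. The bonds C1-N8 and C4-N6 form. The product has a five-membered triazole ring.

The forecaster was given the structures, the bonds that change, the method and what was asked, but no number. The forecaster reasoned that the amide lay too far along the chain to affect the alkyne electronically. It reasoned that the methylene group would leave the fluorobenzyl group with little electronic influence on the azide. The barrier should therefore resemble that of a plain alkyl azide adding to an alkyl alkyne. Both the azide and the alkyne would have to bend for that. Contacts of the amide and hydroxyl groups should be partly lost at the saddle point, and the forecaster reasoned that this would push the barrier up a little. The orientation drawn should add a small further penalty.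

For the lengths, the forecaster expected C1-N8 to be the shorter of the two forming bonds. It reasoned that C1 was unhindered and N8 exposed. The forecaster thought C4-N6 would stay longer because it would join two substituted atoms. The alkyl chain and the benzyl group should push against each other there.

Now the calculation. The coordinates and energies rest on a neural network potential named OrbMol v2. The potential approximates ωB97M-V with def2-TZVPD. A small network taught on like steps at the potential's target DFT level corrected both geometries and energies. For the energies, the zero is the two partners' complex, in gas-phase electronic energy. On the height of the step, the computation yields a 24.5 kcal/mol barrier. The blind forecast of 23.0 kcal/mol for the barrier was 1.5 kcal/mol too low. For the triazole `[c:4]1([n:6]([n:7][n:8][cH:1]1)Cc1ccc(F)cc1)CCCC(=O)N[C@@H](CO)C(N)=O` the energy balance is an energy of reaction of -69.6 kcal/mol, between the two end minima. The two new ring bonds come out as C1-N8 at 1.35 Å at the path's end and C4-N6 at 1.35 Å at the path's product end. Only one starting conformer and arrangement of the partners was followed.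

On how far the bonds have changed, the charges and the Wiberg bond orders are from GFN2-xTB. The forming pair shows C1-N8 with a bond order of 0.33 at the transition state, beside C4-N6 with a bond order of 0.22. The alkyne and azide bonds appear as C1-C4 with a bond order of 2.56, N6-N7 with a bond order of 1.48 and N7-N8 with a bond order of 2.00. As for the two partners, the substrate has given up electron density at the transition state, and the fluorobenzyl azide has taken up electron density at the saddle point.

Now the distances. The optimised structure shows C1-N8 measuring 2.04 Å at the saddle point. The guess of 2.05 Å for C1-N8 turned out 0.01 Å too long. The other forming bond comes in as C4-N6 at 2.22 Å at the saddle. The forecast of 2.22 Å for C4-N6 came out right to the printed digit.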